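What the forecaster had: the two structures, the bonds that change, the level, the medium and the question asked. It had no number from the calculation, neither a geometry nor an energy. Here is the step, with labels on the reacting atoms: `C[N:7]=[N+:1]=[N-:6].Brc1ccc([C:8]#[CH:3])cc1>>C[n:7]1[n:1][n:6][cH:3][c:8]1-c1ccc(Br)cc1`. The step drawn here, read from left to right, is a 1,3-dipolar cycloaddition of an azide to an alkyne. Partner A is `C[N:7]=[N+:1]=[N-:6]`, which bears N1, N6 and N7, and partner B is `[CH:3]#[C:8]c1ccc(Br)cc1`, which bears C3 and C8.

Reading the drawing, for my own later use. In partner A the methyl group stands on N7, the middle atom N1 carries the formal plus charge, and the terminal atom N6 carries the formal minus charge. In partner B, C3 is the terminal alkyne carbon with its one hydrogen, and C8 carries the para-bromophenyl ring. Two new bonds form, N7-C8 and N6-C3, and these join the chain of three nitrogens to the two alkyne carbons. The product ring is five-membered, with three nitrogens and two carbons. The methyl group and the aryl ring end up on neighbouring ring atoms, N7 and C8, and the one hydrogen stays on C3.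

Start with the two forming bonds. The forecaster mistook N6 for the more nucleophilic end, which in an azide is the substituted nitrogen, here N7. It expected C3 to be the more open and more electrophilic alkyne carbon. The forecaster concluded that N6-C3 should be the shorter bond at the saddle point. The forecaster expected the methyl group on N7 to come close to the bromophenyl ring on C8. It reasoned that this contact and the lower reactivity that its mistaken premise implied for the substituted nitrogen would leave N7-C8 longer.

Then the barrier. The forecaster reasoned that both partners would have to bend before the orbital interaction could pay off. The aryl group should ease the bending of the alkyne somewhat, and the para bromine should help the attack of the azide slightly. The contact between methyl and aryl should push the barrier up a little. The forecaster assumed that a count from the complex of the two partners would have part of the entropy already paid.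

Then the look of the saddle point. The forecaster reasoned that the forming bonds would stay short of their final lengths and that the bending would be partial; it concluded that the transition state would be central.

Now the calculation, one item at a time. The path has a single stage, and the saddle point has a single imaginary frequency of 437i cm-1. That mode involves both new bonds. Of the stretching of the two forming bonds in the imaginary mode, N7-C8 makes up 35%. Of the stretching of the two forming bonds in the imaginary mode, N6-C3 makes up 65%.

Geometry next, beginning at the methylated nitrogen. The optimised structure has N7-C8 measuring 2.24 Å at the transition state. The forecast of 2.30 Å for N7-C8 came out 0.06 Å too long, which counts as a hit. Over at the terminal nitrogen, the same structure has N6-C3 measuring 2.12 Å. The forecast of 2.16 Å for N6-C3 came out 0.04 Å too long, which counts as a hit. For scale, the product has N7-C8 measuring 1.37 Å at the product end of the path and N6-C3 measuring 1.36 Å.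

How far have the bonds come at the saddle point? One note on terms: the charges are IAO charges and the bond orders are of Wiberg's kind, in the IAO basis, at B3LYP-D3(BJ)/def2-SVP. The two new bonds show a bond order of 0.25 for N7-C8 at the transition state and a bond order of 0.33 for N6-C3. Inside the partners, the same point has a bond order of 1.47 for N7-N1, a bond order of 2.10 for N1-N6 and a bond order of 2.49 for C8-C3. N7-C8 stands at 20% of its change in bond order, and N6-C3 stands at 24% of its change in bond order. On average the two forming bonds stand at 22% of their change in bond order. At the transition state, N6-C3 and N7-C8 are about equally far along. The blind forecast that the transition state would be central does not hold: the transition state is early.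

Energies last. What follows is free energy (harmonic, 1 atm) at ωB97M-V/def2-TZVP on geometries from B3LYP-D3(BJ)/def2-SVP in the gas phase, with each barrier counted from the complex of the two partners, wherever nothing else is named. Split the saddle point into its two partners and look at the cost of each. The 18.5 kcal/mol of electronic energy to distort partner A, the 8.4 kcal/mol of electronic energy to distort partner B and the electronic interaction energy of -13.6 kcal/mol between them add up to the barrier of 13.3 kcal/mol in electronic energy above the separated molecules at B3LYP-D3(BJ)/def2-SVP in the gas phase. Over the whole step, the calculation gives a reaction energy of -61.1 kcal/mol at ωB97M-V/def2-TZVP//B3LYP-D3(BJ)/def2-SVP in the gas phase, in free energy (harmonic, 1 atm), between the minima at the two ends of the path. The climb itself comes out as a 26.0 kcal/mol barrier at ωB97M-V/def2-TZVP//B3LYP-D3(BJ)/def2-SVP in the gas phase, in free energy (harmonic, 1 atm), above the complex of the two partners. The blind forecast of 27.0 kcal/mol for the barrier in free energy (harmonic, 1 atm) above the complex of the two partners at ωB97M-V/def2-TZVP//B3LYP-D3(BJ)/def2-SVP in the gas phase came out 1.0 kcal/mol too high, which counts as a hit.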